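`O=[S:4]1(=O)[CH2:2][C:3](Cl)=[CH:6][C@H:5]1c1ccccc1`

Both reactions start from a five-membered ring with one sulfur atom and four carbons. The sulfur is S4, bonded to C2 and C5, and C5 carries a phenyl group. In both, C2-S4 and C5-S4 break, sulfur dioxide leaves and a diene remains: C2-C3 rises to a double bond, C6-C5 rises to a double bond, and C3-C6 drops to a single bond. Written out with its labels, the chloro reaction is `O=[S:4]1(=O)[CH2:2][C:3](Cl)=[CH:6][C@H:5]1c1ccccc1>>O=[S:4]=O.Cl[C:3](=[CH2:2])/[CH:6]=[CH:5]/c1ccccc1`.

One thing differs. The chloro member starts from `O=[S:4]1(=O)[CH2:2][C:3](Cl)=[CH:6][C@H:5]1c1ccccc1`, the fluoro member from `O=[S:4]1(=O)[CH2:2][C:3](F)=[CH:6][C@@H:5]1c1ccccc1`, and the halogen stands on C3. That atom holds no bond to S4, yet it is bonded to C2, which loses its bond to S4, and it stands in two of the bonds that change order. C5 is reached from C3 through C6.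

What has to be known? How high is each barrier? Which sulfur bond has come further at each transition state, and does the answer depend on the halogen? Where does each reaction end?

Any energy needs its terms stated, and unless something else is named, an energy here is an electronic energy at ωB97M-V/def2-TZVP on geometries from B3LYP-D3(BJ)/def2-SVP in the gas phase, and a barrier is counted from the reactant at its lowest located minimum. As for the height of the barrier in the calculation, from the fluoro member to the chloro member the barrier in electronic energy above the reactant at its lowest located minimum at ωB97M-V/def2-TZVP//B3LYP-D3(BJ)/def2-SVP in the gas phase goes up by 1.2 kcal/mol, from 28.0 kcal/mol to 29.2 kcal/mol.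

A height leaves the structure of the saddle point open. What has to be known there is how far each breaking bond has come, and by bond order is meant the Wiberg bond order in the IAO basis, at B3LYP-D3(BJ)/def2-SVP. The halogen stands on C3, and C3 is bonded to C2. The bond to ask about next is C2-S4, with C5-S4 beside it. Which of the two has come further with chlorine on C3? In the calculation, C5-S4 is further along than C2-S4 at the transition state of the chloro member. And with fluorine on C3? Here, C5-S4 is further along than C2-S4 at the transition state of the fluoro member.

A sceptic still wants the shares of change set side by side. The two members are about the same in the mean share of their change in bond order that the two breaking bonds have made, the share of its change in bond order that C2-S4 has made, the share of its change in bond order that C5-S4 has made and the synchronicity, all at the transition state. Where on the path does the saddle point stand? The transition state is central in both members.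

Where does each step end? For the computed end points, the reaction energy in electronic energy between the separate, relaxed molecules of the two sides at ωB97M-V/def2-TZVP//B3LYP-D3(BJ)/def2-SVP in the gas phase for the fluoro member, 10.6 kcal/mol, is lower than that for the chloro member, 12.7 kcal/mol.

How far does the comparison of barriers hang on the method? The calculation finds that the barrier in electronic energy above the reactant at its lowest located minimum at B3LYP-D3(BJ)/def2-SVP in the gas phase for the fluoro member, 14.6 kcal/mol, and that for the chloro member, 15.5 kcal/mol, are about the same.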